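A: Start with the drawing. `C1[CH2:6][N:7]([C:3]([c:5]2[cH:2]cc(COc3ccc(cc3)[C@@H](CC(=O)O)C#CC)s2)=[O:4])[CH2:1]c2ccccc21`

B: Walk it for me from the alkyne end.

A: A propynyl group and an acetic acid arm share one stereocentre, and that centre carries a benzene ring. The para oxygen of this ring leads through a methylene to a thiophene. C5 of the thiophene holds the carbonyl carbon C3, with O4 on it, and C3 is bonded to N7, which sits in a six-membered ring fused to a second benzene.

B: And what moves there?

A: The step is a rotation around the bond from carbon to nitrogen of a tertiary amide. N7 carries C1, bonded to the fused benzene, and C6, bonded to a further ring methylene. The side of O4 is held by C6 in the form it leaves and by C1 in the form it reaches.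

B: The neural network potential OrbMol v2 yielded structures and energies. Tell me first how the forecast went.

A: With only the drawing and the motion, the forecaster reasoned that C1 and C6 were about equal in size, and that swapping them beside O4 would leave the two rotamers close in energy. The barrier, the forecaster thought, came mainly from losing the overlap between the nitrogen lone pair and the carbonyl. The electron-rich thiophene on C3 competed with N7 for that carbonyl and weakened the partial double bond, which pointed below the barrier of a simple dialkyl amide. The thiophene also crowded the flat amide, with the methylene on its side pressing toward it near C2, and twisting at the saddle released that strain while letting the thiophene turn into the carbonyl plane. The forecaster also judged that the tied-back ring eased pyramidalisation at N7. With the lone pair orthogonal to the carbonyl there, C3-N7 was taken to lose its double-bond character and stretch toward a single bond.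

B: What energies came out?

A: Gas-phase electronic energy is meant, counted from the starting form.

B: The path crosses a saddle point 10.3 kcal/mol above the start.

A: The path was followed from a single initial conformer.

B: And the verdict on that forecast?

A: On the barrier the forecaster said 14.0 kcal/mol, which is 3.7 kcal/mol too high.

B: How do the two ends compare?

A: The end minus the start is -0.4 kcal/mol, too little to call one the lower.

B: What does the axis do?

A: In the form it leaves C3-N7 is 1.36 Å, at the transition state 1.44 Å, in the form it reaches 1.36 Å. The guess of 1.44 Å for the axis at the transition state met the computed value.

B: And the torsions?

A: The torsion angle O4-C3-N7-C6 runs from about 15° in the form it leaves to 68° in the transition state and to about 175° in the form it reaches. The torsion angle O4-C3-N7-C1 reads -56° in the transition structure, against about 180° in the form it leaves and about -10° in the form it reaches. At the saddle point both groups on N7 lean toward O4, one on each face of the carbonyl plane.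

B: What about N7 itself?

A: At the transition state the total of the bond angles around N7 comes to about 335°; it is 359° in the form it leaves and 360° in the form it reaches. Just one of the two ways over the top was calculated.

B: And the carbonyl?

A: C3-O4 moves from 1.22 Å in the form it leaves to 1.21 Å in the transition structure and to 1.22 Å in the form it reaches.

B: The potential was trained to match ωB97M-V in def2-TZVPD. What does the thiophene do meanwhile?

A: C5-C3 turns as well on the way. At the transition state the twist about C5-C3 (zero when flat) comes to about 5°; it is about 45° in the form it leaves and about 15° in the form it reaches.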